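Problem. Take `C[CH2:9][O:1][C:6](C)(O)[NH:2]O>>C[C:6](O)=[O:1].C[CH2:9][NH:2]O`: one molecule on the left, two on the right. How high is the barrier, and what is the reaction energy? For the convention, energies are given in electronic energy at B3LYP-D3/TZVP in the gas phase, unless something else is named, and a barrier is counted from the reactant as the data set optimised it on its own. The energies are the RGD1 data set's own, at B3LYP-D3/TZVP; the set assigned the saddle point to this reaction with a trained classifier and reports no path followed from it at a DFT level; bond orders and charges are ours, at B3LYP-D3(BJ)/def2-SVP on the data set's geometries.

Solution. Read the structures before anything else. In the reactant, C6 is a carbon with four single bonds: to a methyl group, to a hydroxyl group, to the ethoxy oxygen O1 and to the hydroxylamine nitrogen N2. C9 is the methylene carbon of the ethyl group and hangs on O1. In the products, C9 hangs on N2, and C6 keeps O1 as a carbonyl oxygen.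

So the bookkeeping is this. C9-N2 forms. C9-O1 breaks. N2-C6 breaks. C6-O1 rises to a double bond. The four reacting atoms C9, O1, C6 and N2 close a ring of four at the transition state, with the ethyl carbon held between oxygen and nitrogen.

Questions to settle: where does C9 stand between its two partners at the saddle point? Has N2 let go of C6 there? How even is the whole change? And what does such a four-membered arrangement cost?

Geometry comes next. The saddle point shows C9-N2 at 2.20 Å and C9-O1 at 2.16 Å and N2-C6 at 1.52 Å at the transition state.

A note on terms for the bonding numbers: by bond order is meant the Wiberg bond order in the IAO basis, by charge the IAO charge, at B3LYP-D3(BJ)/def2-SVP on the data set's geometries. For the ethyl carbon the calculation gives C9-N2 with a bond order of 0.38 at the transition state and C9-O1 with a bond order of 0.38. The other two ring bonds come out as N2-C6 with a bond order of 0.85 and C6-O1 with a bond order of 1.21. Setting the two breaking bonds side by side, the bond order of N2-C6 at the transition state, 0.85, is larger than that of C9-O1, 0.38.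

How far has each bond come, as a share of its own change? The calculation has it that C9-O1 has made 60% of its change in bond order at the transition state, and C9-N2 has made 37% of its change in bond order. For the bond between nitrogen and the central carbon, N2-C6 has made 13% of its change in bond order. On the two bonds at the ethyl carbon, at the transition state, C9-O1 is further along than C9-N2. On the two breaking bonds, at the transition state, N2-C6 is less advanced than C9-O1. As an overall measure, on average the three forming and breaking bonds stand at 37% of their change in bond order at the transition state, and this is an early transition state. For evenness the calculation gives a synchronicity of 0.68 at the transition state.

Where does the charge lie in the ring? The calculation puts a charge of -0.08 e on C9 at the transition state and a charge of -0.59 e on O1. The remaining two ring atoms carry a charge of 0.49 e on C6 and a charge of -0.14 e on N2.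

Now the energies. For the climb the calculation gives a barrier of 56.9 kcal/mol in electronic energy at B3LYP-D3/TZVP in the gas phase (above the reactant as the data set optimised it on its own). Between the two sides it gives a reaction energy of -2.7 kcal/mol in electronic energy at B3LYP-D3/TZVP in the gas phase (between the molecules of the two sides, each as the data set optimised it on its own). For the back reaction it gives a 59.6 kcal/mol reverse barrier in electronic energy at B3LYP-D3/TZVP in the gas phase (above the separate products, each as the data set optimised it on its own).

Answer: a barrier of 56.9 kcal/mol in electronic energy at B3LYP-D3/TZVP in the gas phase (above the reactant as the data set optimised it on its own); a reaction energy of -2.7 kcal/mol in electronic energy at B3LYP-D3/TZVP in the gas phase (between the molecules of the two sides, each as the data set optimised it on its own).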